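On the left of the board we write `C#[C:3][CH2:6][C:12](=O)[O:1]C>>O=[C:12]=[CH2:6].C#[C:3][O:1]C`, and we call it the first reaction. Four named atoms carry the story here. C3 is the inner carbon of a carbon-carbon triple bond, the one attached to the chain; the outer alkyne carbon, with its hydrogen, has no label. C6 is the methylene carbon between the triple bond and the ester group. C12 is the carbonyl carbon of the ester, and O1 is the ester oxygen that carries the methyl group. We have a methyl ester, then, with an alkyne at the far side of its methylene.

Across the arrow, O1-C3 forms. C6-C3 breaks and C12-O1 breaks. C6-C12 rises to a double bond. The methoxy group starts on the carbonyl carbon and ends on the alkyne carbon C3, which gives an alkyne bearing a methoxy group. C12 and C6 remain joined as ketene, with the carbonyl oxygen still on C12 and the hydrogens still on C6. At the transition state the reacting atoms form a ring of four atoms: O1, C3, C6 and C12. Every bond to hydrogen in this drawing stays where it is: on the outer alkyne carbon, on the methylene, on the methyl group.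

To the right we write `C1O[CH2:5][CH:7]=[C:10]1[CH3:14]>>C1O[CH:5]=[CH:7][C:10]1=[CH2:14].[H][H]`, the second reaction. Its labels sit on a five-membered ring with one oxygen in it and on a methyl group attached to that ring. C5 is a ring methylene carbon bonded to the oxygen, and H5 is one of its hydrogens. C7 is the ring alkene carbon next to C5, with a hydrogen of its own. C10 is the other alkene carbon, the one bearing the methyl group. C14 is the methyl carbon, and H14 is one of its hydrogens. An unlabelled ring methylene links C10 to the oxygen, and the drawing changes nothing there.

On the right of the arrow we find dihydrogen: H14-H5 forms. C14-H14 breaks and C5-H5 breaks. C7-C5 rises to a double bond, C10-C7 drops to a single bond and C14-C10 rises to a double bond. The ring with its oxygen remains, now with a double bond in the ring beside the oxygen and a methylene group doubly bonded to C10. We are looking at a conjugated diene with C14 and C5 at its two ends. At the transition state the reacting atoms form a ring of six atoms: H14, C14, C10, C7, C5 and H5.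

Now we look across the board. Each starting material holds an oxygen bound to two carbons and a carbon-carbon multiple bond, and each right side shows a carbon-carbon double bond that was absent on the left. The drawings part in several ways. The first reaction has an open chain, an ester group and a triple bond; it cuts one carbon-carbon bond and one carbon-oxygen bond and makes a new carbon-oxygen bond. The second reaction keeps its ring, and every bond that forms or breaks there is a bond to hydrogen.

Reading across the board, we note that in the second reaction a hydrogen is among the atoms whose bonds form or break, in the first reaction none is; both start from one molecule and end as more than one; the two are paired because their electronic barriers lie within 5.0 kcal/mol, their heavy atoms within three, they share no molecule and are not of one class.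

Both hydrogens that meet in dihydrogen start on carbons at the two ends of the chain C14, C10, C7, C5, and the alkene lies in the middle of that chain. In the first reaction C6 carries its hydrogens from one side of the arrow to the other.

All barriers here stand at ωB97M-V/def2-TZVP on geometries from B3LYP-D3(BJ)/def2-SVP in the gas phase; each barrier is counted from the minimum at the reactant end of the path. Zero-point and thermal terms come from a frequency calculation at B3LYP-D3(BJ)/def2-SVP, at 298.15 K.

The first reaction's barrier in kcal/mol: electronic energy 90.2; with zero-point energy 87.2; enthalpy 87.1; free energy (harmonic, 1 atm) 87.6; free energy (low modes after Grimme, 1 M) 87.5. For the second reaction, in kcal/mol: 91.0 in electronic energy, 85.6 with zero-point energy, 84.9 as an enthalpy, 86.5 as a free energy (harmonic, 1 atm), 86.5 as a free energy (low modes after Grimme, 1 M).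

From 1 atm to 1 M neither free-energy barrier moves: in each reaction one species becomes one saddle point. Apart from the standard state, the last step moves the first reaction's barrier by about -0.1 and the second's by about -0.1 kcal/mol: the low modes' treatment after Grimme.

The two barriers lie within 1.0 kcal/mol of each other at both ends of the series, in electronic energy and in free energy (low modes after Grimme, 1 M). Step by step, the first reaction's barrier less the second's changes by +2.4 with zero-point energy, by +0.6 on the way to enthalpy, by -1.1 on the way to free energy and by -0.1 kcal/mol in the last step: together +1.8 kcal/mol, from -0.8 kcal/mol in electronic energy to +1.0 kcal/mol in free energy (low modes after Grimme, 1 M); a plus raises the first reaction's barrier against the second's. Of the four steps zero-point energy moves the gap most; in 81 of every 100 pairs of this kind (a hydrogen at the changing bonds in one reaction alone; both from one molecule to more than one) chosen as this one is, computed alike, in which one step leads at all, the same step leads; the parts of zero-point energy and of the step to free energy have opposite signs. With zero-point energy the second reaction's barrier changes by -5.4 and the first reaction's by -3.0 kcal/mol: the lower step is the second reaction's.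

In the second reaction as drawn, C5-H5 sits on the ring methylene beside the oxygen. As drawn, the first reaction starts with six bonds to hydrogen, the second with eight. The first reaction has six modes above 2,500 cm-1 in the reactant and six at the saddle point; the second has eight and six; in both the first count equals the number of bonds to hydrogen atoms; the second reaction has two such modes fewer at its saddle point and two bonds to hydrogen that break, C14-H14 and C5-H5; the first reaction has none fewer and none that breaks. The modes above 2,500 cm-1 move the first reaction's barrier by -0.4 and the second's by -7.9 kcal/mol: the second reaction's part is the lower; all other modes together move the first's by -2.6 and the second's by +2.5 kcal/mol. In this pair, as in 82 of 100 of its kind, the lower zero-point step is that of the reaction with a hydrogen among the atoms whose bonds form or break; here every pair of the kind is counted, whichever step leads, and only the two zero-point steps are compared. The modes above 2,500 cm-1 are the stretches of the bonds to hydrogen; in the second reaction the two bonds to hydrogen that break have no such stretch at the saddle point, and these stretches' zero-point energy comes off the barrier; all other modes together close again 5.1 kcal/mol of the gap of 7.5 kcal/mol that the modes above 2,500 cm-1 put between the two zero-point steps.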